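`C/[C:1](=[C:6](\N)[C:9](=O)O)[NH2:4]`

What happens to the bonds in this step, and what margin do I keep on a further step of its kind?

Start with the ring of four reacting atoms at the saddle point, C1, C6, C9 and N4, and with the reaction as drawn: `C/[C:1](=[C:6](\N)[C:9](=O)O)[NH2:4]>>C[C:1]#[C:6]N.O=[C:9](O)[NH2:4]`. The bonds that change in this step: a carbon-nitrogen bond forms, a carbon-carbon bond breaks, a carbon-nitrogen bond breaks and a carbon-carbon double bond becomes a triple bond; the members of its class, steps that start from one molecule, drawn from a public data set and recomputed here, share this pattern. Membership goes by the changing bonds and by which of them share an atom, not by what else the molecule bears; the largest member has 10 non-hydrogen atoms.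

The reactant is one molecule, a four-carbon acid built on a double bond between C1 and C6. C1 bears a methyl group and the amino nitrogen N4, which carries two hydrogens. C6 bears a second amino group and the carboxylic acid carbon C9, which carries a carbonyl oxygen and a hydroxyl group. Neither C1 nor C6 carries a hydrogen. N4 and C9 stand on neighbouring carbons, and no bond joins them in the reactant.

In this one step, C9-N4 forms, C6-C9 breaks, C1-N4 breaks, and C1-C6 rises to a triple bond. One molecule gives two. The new triple bond stands in the amine `C[C:1]#[C:6]N`, where C1 bears the methyl group and C6 the amino group. The new carbon-nitrogen bond stands in carbamic acid, `[NH2:4][C:9](=O)O`, where C9 bears N4 beside its carbonyl oxygen and hydroxyl group.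

In this class one molecule passes through the saddle point; its barriers here are measured from the minimum at the reactant end of the path, at B3LYP-D3(BJ)/def2-SVP, on that level's own geometries and harmonic frequencies, the gas ideal at 1 atm, 298.15 K. Zero-point energy, thermal enthalpy and entropy all change on the way up; the first two changes, and minus the temperature times the third, make the electronic barrier a free energy of activation. -2.0 kcal/mol: that is the correction of this step, whose barrier is 87.5 kcal/mol in electronic energy and 85.5 kcal/mol in free energy. Counted over 50 of the class's steps, the correction has a median of -2.6 kcal/mol; the middle four fifths reach from -4.0 kcal/mol to -1.3 kcal/mol; the step told here lies inside that range. An estimate for a further step of the class: its electronic barrier with 2.6 kcal/mol taken off, give or take 1.4 kcal/mol; at least four counted steps in five bear that out. Applied here the rule yields 84.9 kcal/mol, the calculation 85.5 kcal/mol; that leaves 0.6 kcal/mol, which is inside the margin.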